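Bonds to make, read off `C1CC1[N+:2](=[CH2:9])[O-:1].COC(=O)C[C:3]#[CH:8]>>COC(=O)C[C:3]1=[CH:8][O:1][N:2](C2CC2)[CH2:9]1`: C9-C3 forms, joining the methylene end of the nitrone to the internal alkyne carbon, and O1-C8 forms, joining the nitrone oxygen to the terminal alkyne carbon. Nothing gets severed outright here: C9-N2 drops to a single bond, and C3-C8 drops to a double bond. Now the two molecules, for my own reference. The first is a nitrone. N2 carries the formal plus charge, a cyclopropyl group and the double bond to C9, which has two hydrogens. O1 is singly bonded to N2 and carries the formal minus charge. The second is a terminal alkyne. C8 is the alkyne end and carries one hydrogen. C3 carries a methylene group, and that methylene leads on to the methyl ester group. The new ring in the product has five atoms and no formal charges. In it N2 has three single bonds, and C3 and C8 are the two alkene carbons, C3 with the ester side chain and C8 with its hydrogen and O1.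

This reaction's class has a card (a summary in numbers, counted over reactions of one class), which rests on 39 reactions of our own computing; each is, as drawn, a 1,3-dipolar cycloaddition of a nitrone to an alkyne; all of them pair a nitrone with a terminal alkyne; for each the path counted is the one that bonds the substituted carbon of the alkyne to the carbon end of the dipole. Energies are electronic energies at ωB97M-V/def2-TZVP//B3LYP-D3(BJ)/def2-SVP in the gas phase; a barrier counts from the separated molecules. On the card the middle eight tenths of the barriers run from 9.1 kcal/mol to 13.7 kcal/mol, around a median of 11.8 kcal/mol. On its own members, one left out at a time, the card's estimate errs by 1.8 kcal/mol on the mean and stays within two kcal/mol for 62% of them. Without this reaction in the count the card's median, its estimate, is 11.6 kcal/mol. The calculation on this reaction itself puts the barrier at 12.9 kcal/mol. The range of eight in ten of the card's barriers has this one inside it. The estimate came out 1.3 kcal/mol too low, a miss smaller than the card's mean error of 1.8 kcal/mol. At the saddle point, the card has C9-C3 between 2.16 Å and 2.26 Å in eight of ten reactions and estimates 2.23 Å; calculated: 2.14 Å; the card has O1-C8 between 1.98 Å and 2.12 Å in eight of ten reactions and estimates 2.07 Å; calculated: 2.11 Å.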